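All four paths start from the same pair of molecules, the diene `Br/[CH:6]=[CH:8]/[CH:4]=[CH2:7]` and the dienophile `O=C[C:1](Cl)=[CH2:2]`. Bromine stands on C6 at one end of the diene, and C7 is the methylene end at the other. On the dienophile, C1 carries the chlorine and the formyl group, and C2 is the methylene end. Each path joins the two ends of the diene to the two carbons of the dienophile, and two new carbon-carbon bonds form. In every path, C7-C4, C8-C6 and C1-C2 each drop to a single bond, and C4-C8 rises to a double bond. At each transition state the reacting atoms form a ring of six atoms. All four transition states are also s-cis, with the oxygen of the carbonyl group on C1 on the same side of its bond to C1 as the double bond C1-C2.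

The fork lies in which end of the diene meets which carbon of the dienophile. In the ortho pairing, drawn here for its endo member as `Br/[CH:6]=[CH:8]/[CH:4]=[CH2:7].O=C[C:1](Cl)=[CH2:2]>>O=C[C@@:1]1(Cl)[C@@H:6](Br)[CH:8]=[CH:4][CH2:7][CH2:2]1`, C7-C2 and C6-C1 form. The carbon bearing bromine then stands in the ring next to the carbon bearing chlorine. In the meta pairing, drawn here for its exo member as `Br/[CH:6]=[CH:8]/[CH:4]=[CH2:7].O=C[C:1](Cl)=[CH2:2]>>O=C[C@@:1]1(Cl)[CH2:7][CH:4]=[CH:8][C@H:6](Br)[CH2:2]1`, C7-C1 and C6-C2 form, and C2 stands in the ring between C1 and C6. Each pairing comes in two shapes, named by the formyl group on the dienophile: in endo it points towards the diene's two inner carbons, in exo away from them. The bonds made are the same within a pairing, and its two drawn products differ in the configuration at C6: `O=C[C@]1(Cl)CCC=C[C@@H]1Br` for endo ortho and `O=C[C@]1(Cl)CCC=C[C@H]1Br` for exo ortho, `O=C[C@@]1(Cl)CC=C[C@@H](Br)C1` for endo meta and `O=C[C@@]1(Cl)CC=C[C@H](Br)C1` for exo meta. Three questions stand open. How far have the new bonds come at each transition state? What barrier does each path have? And what sets the four transition states apart?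

Bond orders are Wiberg bond orders in the IAO basis and charges are IAO charges, at B3LYP-D3(BJ)/def2-SVP. The two forming bonds have made 32% of their change in bond order on average at the transition state of the endo ortho path, while the two forming bonds have made 35% of their change in bond order on average at the transition state of the exo meta path. In the remaining two structures, the two forming bonds have made 33% of their change in bond order on average at the transition state of the exo ortho path, and the two forming bonds have made 34% of their change in bond order on average at the transition state of the endo meta path. Across the fork, the transition state is early in all four paths.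

The heights of these four structures come next. What follows is electronic energy at ωB97M-V/def2-TZVP on geometries from B3LYP-D3(BJ)/def2-SVP in the gas phase, with each barrier counted from the separated molecules, wherever nothing else is named. The calculation arrives at a barrier of 15.1 kcal/mol in electronic energy above the separated molecules at ωB97M-V/def2-TZVP//B3LYP-D3(BJ)/def2-SVP in the gas phase on the endo ortho path. Beside it stands a barrier of 17.3 kcal/mol in electronic energy above the separated molecules at ωB97M-V/def2-TZVP//B3LYP-D3(BJ)/def2-SVP in the gas phase on the exo meta path. A third path comes to a barrier of 16.1 kcal/mol in electronic energy above the separated molecules at ωB97M-V/def2-TZVP//B3LYP-D3(BJ)/def2-SVP in the gas phase on the exo ortho path. The fourth has a barrier of 16.6 kcal/mol in electronic energy above the separated molecules at ωB97M-V/def2-TZVP//B3LYP-D3(BJ)/def2-SVP in the gas phase on the endo meta path.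

Within the ortho pairing, the barrier in electronic energy above the separated molecules at ωB97M-V/def2-TZVP//B3LYP-D3(BJ)/def2-SVP in the gas phase of the endo ortho path and that of the exo ortho path lie 1.0 kcal/mol apart, which counts as about the same. The endo ortho path and the exo ortho path lie too close to name a winner. Within the meta pairing, the barrier in electronic energy above the separated molecules at ωB97M-V/def2-TZVP//B3LYP-D3(BJ)/def2-SVP in the gas phase on the endo meta path, 16.6 kcal/mol, and that on the exo meta path, 17.3 kcal/mol, are about the same. Between one pairing and the other, from the endo meta path to the endo ortho path the barrier in electronic energy above the separated molecules at ωB97M-V/def2-TZVP//B3LYP-D3(BJ)/def2-SVP in the gas phase goes down by 1.5 kcal/mol, from 16.6 kcal/mol to 15.1 kcal/mol. For the remaining meta member, from the exo meta path to the endo ortho path the barrier in electronic energy above the separated molecules at ωB97M-V/def2-TZVP//B3LYP-D3(BJ)/def2-SVP in the gas phase goes down by 2.2 kcal/mol, from 17.3 kcal/mol to 15.1 kcal/mol. The series spans a range of 2.2 kcal/mol between the lowest and the highest value of the barrier in electronic energy above the separated molecules at ωB97M-V/def2-TZVP//B3LYP-D3(BJ)/def2-SVP in the gas phase in the series.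

What differs at the transition states themselves? Which of the two new bonds has come further in each? In the ortho pairing, at the transition state of the endo ortho path, C7-C2 is further along than C6-C1, and at the transition state of the exo ortho path, C6-C1 is less advanced than C7-C2. In the meta pairing, at the transition state of the exo meta path, C6-C2 is further along than C7-C1, and C6-C2 is further along than C7-C1 at the transition state of the endo meta path. How evenly do the two bonds share their progress? In rising order of the synchronicity at the transition state: the endo ortho path, 0.45, and the exo ortho path, 0.50, about the same; the endo meta path, 0.67, and the exo meta path, 0.68, about the same.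

The carbon bearing bromine, C6, enters a new bond in all four paths, and its partner is what changes from one pairing to the other. In rising order of the charge on C6 at the transition state: the endo ortho path, -0.19 e, and the exo ortho path, -0.19 e, about the same; the endo meta path, -0.16 e, and the exo meta path, -0.16 e, about the same. Does the charge on C6 at the transition state go along with the barrier?

Among the four paths, in every pair that differs in both, the lower barrier in electronic energy above the separated molecules at ωB97M-V/def2-TZVP//B3LYP-D3(BJ)/def2-SVP in the gas phase goes with the more negative charge on C6 at the transition state.

Now the reaction energies. In rising order of the reaction energy in electronic energy between the separate, relaxed molecules of the two sides at ωB97M-V/def2-TZVP//B3LYP-D3(BJ)/def2-SVP in the gas phase: the exo meta path, -49.5 kcal/mol, and the endo meta path, -49.4 kcal/mol, about the same; the exo ortho path, -47.2 kcal/mol, and the endo ortho path, -46.4 kcal/mol, about the same. Does the reaction energy go along with the barrier here?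

Among the four paths, in every pair that differs in both, the lower barrier in electronic energy above the separated molecules at ωB97M-V/def2-TZVP//B3LYP-D3(BJ)/def2-SVP in the gas phase goes with the higher reaction energy between the separate, relaxed molecules of the two sides.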